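Read from the structures alone, substituents stand close to the reacting atoms in both molecules. In the furan `CO[c:7]1[cH:3][cH:4]o[cH:5]1`, a methoxy group sits on C7, and C7 is bonded to C5 on one side and to C3 on the other. C4 and C5 are the two ring carbons attached to the ring oxygen; each carries one hydrogen, as does C3. C5 thus stands directly next to the methoxy-bearing carbon, whereas C3 lies between that carbon and C4. The second molecule, `COC[CH:1]=[O:2]`, is methoxyacetaldehyde. Its carbonyl carbon C1 carries one hydrogen and a methoxymethyl group, and its carbonyl oxygen is O2.

The reaction as labelled is `CO[c:7]1[cH:3][cH:4]o[cH:5]1.COC[CH:1]=[O:2]>>COC[C@@H:1]1[C@H:4]2O[C@H:5]([C:7](OC)=[CH:3]2)[O:2]1`. Two bonds form. C4-C1 forms between a ring carbon of the furan and the aldehyde carbon. C5-O2 forms between the other such ring carbon and the aldehyde oxygen. In the same step, C4-C3 drops to a single bond, C7-C5 drops to a single bond, C3-C7 rises to a double bond, and C1-O2 drops to a single bond. The transition state is endo, and in it the reacting atoms form a ring of six atoms.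

The product `COC[C@H:1]1[O:2][C@@H:5]2O[C@H:4]1[CH:3]=[C:7]2OC` is a bridged bicycle with C4 and C5 as its bridgeheads. Three bridges link them: the furan oxygen alone, the two carbons C3 and C7 with the double bond between them, and the pair C1 and O2. The methoxy group stays on C7, now a carbon of that double bond, and C3 keeps its hydrogen. The methoxymethyl group stays on C1, which is now bonded to C4 and O2 and keeps its hydrogen. C5 now carries two oxygen atoms, the bridging oxygen and O2. Three stereocentres are drawn, at C1, C4 and C5.

33 reactions that we have computed ourselves make up a card of this reaction's class: each, as drawn, a hetero-Diels-Alder reaction of a diene with a heterodienophile, each with a path that joins its two ends; all of them are computed here along the path that takes the endo approach, and pair a furan with an aliphatic aldehyde. At ωB97M-V/def2-TZVP//B3LYP-D3(BJ)/def2-SVP in the gas phase, all energies are electronic; a barrier counts from the separated molecules. The card's barriers have a median of 26.1 kcal/mol; eight of ten lie between 14.3 kcal/mol and 28.6 kcal/mol. As an estimate for a member left out, the median of the others has a mean absolute error of 4.6 kcal/mol; for 42% of the members it lies within two kcal/mol. Made without this reaction, the estimate is 26.3 kcal/mol. The barrier from the calculation itself is 21.2 kcal/mol. Against the card's middle eight tenths this barrier lies inside the span. At 5.1 kcal/mol too high, the estimate's miss is about as large as the card's mean error of 4.6 kcal/mol. At the saddle point, C4-C1: between 1.83 Å and 1.95 Å in eight of ten of the card's reactions, 1.88 Å by the card's estimate, 1.84 Å in the calculation; C5-O2: between 1.90 Å and 2.07 Å in eight of ten of the card's reactions, 1.97 Å by the card's estimate, 2.04 Å in the calculation. As judged by how far its bonds have changed, the saddle point is central.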